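The structures as drawn are `Fc1cccc(/[N:9]=[CH:4]/[CH:2]=[N+:6]=[N-:7])c1>>Fc1cccc(-[n:9]2[n:7][n:6][cH:2][cH:4]2)c1`. As drawn, from left to right, this step is a ring closure of an alpha-diazoimine to a 1,2,3-triazole. N9 carries a phenyl ring with a fluorine meta to the point of attachment, and it is joined by a double bond to C4. C4 bears one hydrogen and is linked by a single bond to C2, which also bears one hydrogen. C2 is the carbon of the diazo group: it is doubly bonded to N6, which has a formal positive charge, and N6 is doubly bonded to the terminal N7, which has a formal negative charge. The reactant thus holds an open chain of five heavy atoms, N9, C4, C2, N6 and N7, with N9 and N7 at its ends. N9-N7 forms between those ends, and no bond breaks. The product is a five-membered ring of these same atoms with no formal charges. In it N9 is a ring nitrogen bearing the fluorophenyl group, and C4 and C2 are the two ring carbons. In a Kekulé drawing of the ring, N9-C4 and C2-N6 drop to single bonds and C4-C2 rises to a double bond. Barriers are told in electronic energy, at B3LYP-D3(BJ)/def2-SVP; no structure was relaxed in a solvent model: each such model acts on the gas-phase geometries as they are; barriers are heights above the reactant at its lowest located minimum. In a conductor-like polarizable continuum model of acetonitrile this step's barrier is 8.4 kcal/mol; in the SMD (solvation model based on density) continuum model of acetonitrile it is 7.7 kcal/mol, and the shift is -0.7 kcal/mol. Across the 92 steps counted in this class, the same change of model shifts the barrier by -0.6 kcal/mol in the median, and by -0.7 kcal/mol to -0.4 kcal/mol in eight of ten; this step belongs to those counted and lies at the lower edge of that span. With a further step of the class in view, the estimate of the barrier in the SMD model of acetonitrile is the value in the conductor-like model of acetonitrile less 0.6 kcal/mol, plus or minus 0.2 kcal/mol, the span's greatest distance from the median; the margin tells how well the one model's barrier can stand in for the other's, nothing on either model's accuracy. Taking this step as the case, 8.4 kcal/mol less 0.6 kcal/mol is 7.8 kcal/mol; the calculation in the SMD model of acetonitrile gives 7.7 kcal/mol; the gap, 0.1 kcal/mol, lies inside the margin; had nothing been taken off, 0.7 kcal/mol would lie between the two.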